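`C[C:7]#[N+:2][S-:8].C[C:1](C)=[CH:5]c1ncco1>>C[C:7]1=[N:2][S:8][C@H:5](c2ncco2)[C:1]1(C)C`

`C[C:7]#[N+:2][S-:8].C[C:1](C)=[CH:5]CC#N>>C[C:7]1=[N:2][S:8][C@H:5](CC#N)[C:1]1(C)C`

The pair shown is made of two reactions of a single class: from left to right as drawn, a 1,3-dipolar cycloaddition of a nitrile sulfide to an alkene each time.

A single group separates the two reactions: C5 carries an oxazol-2-yl ring in the oxazol-2-yl member and a cyanomethyl group in the cyanomethyl member. On the left-hand side of each stand two molecules: the same nitrile sulfide, with C7 triple-bonded to N2 and S8 at the end of the chain, and an alkene, whose double bond joins C1, bearing two methyl groups, to C5, bearing one hydrogen and the varied group. On the right-hand side of each stands one molecule, built on a five-membered ring. That ring closes through two new bonds, the same in both members: C7-C1 and S8-C5. C1-C5 drops to a single bond, and C7-N2, drawn triple on the left-hand side, is drawn double on the right-hand side; no link between two atoms is gone. The varied group sits on C5 on both sides, directly on an atom whose bonds change: an alkene carbon on the left-hand side, a ring carbon bonded to S8 and C1 on the right-hand side. The oxazol-2-yl member joins it to C5 through the ring carbon between oxygen and nitrogen. The cyanomethyl member joins it through a methylene carbon, and the cyano group stands on that carbon, one atom away from C5.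

Right-hand side less left-hand side, taken between the separate, relaxed molecules of the two sides: that is either member's reaction energy; reactants and products keep their gas-phase structures, and the solvent model is applied to these in a single-point calculation; reaction energies are ranked with their signs, the more negative being the lower, and not ranked at 1.0 kcal/mol or less apart; the reaction energies compared are electronic ones, from the single level B3LYP-D3(BJ)/def2-SVP. Taken in the gas phase, the reaction energy is -35.2 kcal/mol in the oxazol-2-yl member's case and -41.7 kcal/mol in the cyanomethyl member's; the two differ by 6.5 kcal/mol, with the cyanomethyl member the lower. For the reaction energy in a conductor-like polarizable continuum model of acetonitrile the calculation returns -31.9 kcal/mol for the oxazol-2-yl member and -38.9 kcal/mol for the cyanomethyl member; the two differ by 7.0 kcal/mol, with the cyanomethyl member the lower. On paper, the cyanomethyl member's reaction forwards and the oxazol-2-yl member's backwards add up to an exchange, whose energy is the cyanomethyl member's reaction energy less the oxazol-2-yl member's. The shifts from the gas phase to the conductor-like model of acetonitrile are +3.3 kcal/mol (the oxazol-2-yl member) and +2.8 kcal/mol (the cyanomethyl member); with its sign, the difference is -6.5 kcal/mol before and -7.0 kcal/mol after the change, 0.5 kcal/mol apart. The count for this class covers 1,131 pairs built from 621 reactions: by size, reaction energies shift by 2.7 kcal/mol in the median and differences change by 0.8 kcal/mol; eight in ten differences change by no more than 1.6 kcal/mol; of 879 pairs with a lower member in the gas phase, that member is still the lower in the conductor-like model of acetonitrile in 811, the other one in 2, and the call is too close in 66; that count includes this pair. For one more pair from the class, take the difference as it stands in the gas phase and use that value in the conductor-like model of acetonitrile: eight pairs out of ten stay within 1.6 kcal/mol; in 811 of the 879 ranked pairs the lower member stays the same; the 0.8 kcal/mol of a difference compares with 2.7 kcal/mol for a reaction energy on its own: at least double; agreement between the two settings is counted; the accuracy of the continuum model is a separate matter. Carried over unchanged, this pair's difference would be off by 0.5 kcal/mol, within the 1.6 kcal/mol allowed; the ranking is the same both times: the cyanomethyl member lies lower in the gas phase and in the conductor-like model of acetonitrile.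

How often such an estimate holds was counted on some computed cases of the class; for further cases it may hold less often.

The gas-phase reaction energies are better taken from ωB97M-V/def2-TZVP, which on the same geometries gives -44.6 kcal/mol for the oxazol-2-yl member and -49.2 kcal/mol for the cyanomethyl member.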